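How close can somebody get to this step from the drawing alone?

Begin with what the forecaster could see: the two structures, the bonds that change, the level and the medium. It could see no number of the calculation. The step as drawn is `COC(=O)[CH:7]=[N+:8]=[N-:2].O=C(C(F)(F)F)[C:5]1=[CH:6]CCC1>>COC(=O)[C@@H:7]1[N:8]=[N:2][C@:5]2(C(=O)C(F)(F)F)CCC[C@H:6]12`.

As drawn, from left to right, this step is a 1,3-dipolar cycloaddition of a diazo compound to an alkene.

Partner A is `COC(=O)[CH:7]=[N+:8]=[N-:2]`, which bears N2, C7 and N8, and partner B is `O=C([C:5]1=[CH:6]CCC1)C(F)(F)F`, which bears C5 and C6. In partner A, C7 carries the ester group, N2 is the terminal nitrogen, and N8 stands between them. In partner B, C5 and C6 are the two carbons of the ring double bond, and C5 also carries the trifluoroacetyl group. In the drawn product, C7-C6 and N2-C5 are new bonds, so a five-membered ring of C7, N8, N2, C5 and C6 closes onto the old carbon ring. C7-N8 drops to a single bond, and C6-C5 drops to a single bond.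

From there the forecaster reasoned toward a picture of the saddle point. It judged C7 to be the nucleophilic end of the dipole, tempered somewhat by the ester group. The forecaster argued that the trifluoroacetyl group should pull density out of the double bond and make C6 the electrophilic site. It expected the C7-C6 interaction to be the stronger one. The forecaster reasoned that C5 would become a quaternary carbon, and it thought this should delay N2-C5 further. C7-C6 was expected to be clearly the shorter of the two distances.

For the barrier, the forecaster judged the diazo ester to be a moderately reactive dipole. It reasoned that a trisubstituted cyclic alkene should exact some cost on the way up. It also expected a loss of conjugation between the carbonyl and the double bond to add to that cost. The forecaster thought that polar matching should pay some of this back. The forecaster reasoned that the strongly exothermic ring closure should place the saddle point toward the reactant side. It concluded that the transition state would be early.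

Now take the calculation one item at a time, starting with the geometry of the saddle point.

The optimised structure has a C7-C6 distance of 2.09 Å at the transition state. The forecast of 2.20 Å for C7-C6 is 0.11 Å longer than the calculated value and counts as a hit.

The second new bond comes next, with an N2-C5 distance of 2.39 Å. The forecast of 2.62 Å for N2-C5 is 0.23 Å longer than the calculated value. For comparison, the product end of the path has a C7-C6 distance of 1.55 Å at the product end of the path and an N2-C5 distance of 1.52 Å.

Distances tell one part of the story, and electron counts tell another. The bond orders are of Wiberg's kind, in the IAO basis and the charges are IAO charges, at B3LYP-D3(BJ)/def2-SVP. The transition state carries a C7-C6 bond order of 0.44 at the transition state and an N2-C5 bond order of 0.23. The bonds of the old skeleton stand at a C7-N8 bond order of 1.18, a C6-C5 bond order of 1.38 and an N8-N2 bond order of 2.35. C7-C6 has made 45% of its change in bond order, and N2-C5 has made 25% of its change in bond order. On average the two forming bonds stand at 35% of their change in bond order. The blind forecast that the transition state would be early holds: this is an early transition state. Seen along its whole length, the path has a single stage.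

How much charge has crossed between the molecules at that point? Partner A has given up 0.15 e of charge at the transition state, and partner B has taken up 0.15 e of charge at the transition state. Of the two pairings of frontier orbitals, the gap from the HOMO of partner B to the LUMO of partner A at B3LYP-D3(BJ)/def2-SVP, 5.4 eV, is larger than the gap from the HOMO of partner A to the LUMO of partner B at B3LYP-D3(BJ)/def2-SVP, 4.5 eV.

That leaves the energies, and they need a convention. The level is B3LYP-D3(BJ)/def2-TZVP//B3LYP-D3(BJ)/def2-SVP in the gas phase, the energies are given in electronic energy and a barrier is counted from the complex of the two partners, unless something else is named. From one end of the step to the other, the calculation finds a -9.7 kcal/mol reaction energy at B3LYP-D3(BJ)/def2-TZVP//B3LYP-D3(BJ)/def2-SVP in the gas phase, in electronic energy, between the minima at the two ends of the path.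

Next comes the cost of bending each molecule into its saddle-point shape. The electronic distortion energy of partner A at B3LYP-D3(BJ)/def2-SVP in the gas phase, 20.7 kcal/mol, is larger than that of partner B, 10.8 kcal/mol. The 20.7 kcal/mol of electronic energy to distort partner A, the 10.8 kcal/mol of electronic energy to distort partner B and the electronic interaction energy of -23.6 kcal/mol between them add up to the barrier of 7.9 kcal/mol in electronic energy above the separated molecules at B3LYP-D3(BJ)/def2-SVP in the gas phase.

Back under the convention named above, the step has a 17.6 kcal/mol barrier at B3LYP-D3(BJ)/def2-TZVP//B3LYP-D3(BJ)/def2-SVP in the gas phase, in electronic energy, above the complex of the two partners. The blind forecast of 15.5 kcal/mol for the barrier in electronic energy above the complex of the two partners at B3LYP-D3(BJ)/def2-TZVP//B3LYP-D3(BJ)/def2-SVP in the gas phase lies 2.1 kcal/mol under the calculated value. On the same geometries the more reliable ωB97M-V/def2-TZVP gives this step a barrier of 18.1 kcal/mol above the complex of the two partners and a reaction energy of -21.8 kcal/mol.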